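A: Start from the bonds that have to be made and broken in `COc1ccc(/[C:9](=[N:4]\C)[N:7]=[N+:2]=[N-:5])cc1>>COc1ccc(-[c:9]2[n:4](C)[n:5][n:2][n:7]2)cc1`. N4-N5 has to be made. No bond has to be broken: the other changes sit on bonds that stay bonds.

B: Which atoms are we looking at on the left?

A: C9 carries the aryl ring with its methoxy group. It has a double bond to N4, which carries a methyl group, and a single bond to N7. From there runs the chain N7, N2, N5, with a formal plus charge on N2 and a formal minus charge on N5. N4 and N5 are the two atoms that have to meet.

B: And what is drawn on the right?

A: The product holds a five-membered ring of one carbon and four nitrogens, with the methyl group on a ring nitrogen and the aryl ring on the ring carbon.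

A: As drawn, from left to right, this step is an azide-tetrazole ring closure.

B: You said bonds that stay bonds. Which ones, and what happens to them?

A: C9-N7, N4-C9 and N2-N5. The bond orders are of Wiberg's kind, in the IAO basis. By that count the order of C9-N7 goes up, and the orders of N4-C9 and N2-N5 go down.

B: Then let us walk the path. How high is the barrier? Where does the transition state lie in the stretch in which the bonds change? Does the path pass through an intermediate?

A: For the energies, barriers are counted from the minimum at the reactant end of the path; unless something else is named they are given in electronic energy, in the gas phase, at B3LYP-D3(BJ)/def2-SVP. The place to look is the distance from N4 to N5, the one that has to close. 1% into the stretch of the path in which the bonds change, the electronic energy at B3LYP-D3(BJ)/def2-SVP in the gas phase stands at 9.6 kcal/mol above the minimum at the reactant end of the path; N4-N5 is 2.53 Å long (bond order 0.11).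

B: How high is the top?

A: The calculation finds a barrier of 12.8 kcal/mol in electronic energy above the minimum at the reactant end of the path at B3LYP-D3(BJ)/def2-SVP in the gas phase. Beside it stands a barrier of 13.7 kcal/mol in electronic energy above the minimum at the reactant end of the path at ωB97M-V/def2-TZVP//B3LYP-D3(BJ)/def2-SVP in the gas phase.

B: Where along the stretch does that top come?

A: The transition state comes at 31% of the stretch of the path in which the bonds change. Judged by how far the bond changes have come, the transition state is early.

B: And the intermediate?

A: The path has a single stage.

B: At what point has N4-N5 gone through the middle of its change?

A: N4-N5 is half changed at 58% of the stretch of the path in which the bonds change.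

B: What is there to look at past that point?

A: Stay with N4 and N5, and with the energy beside them. 75% into the stretch of the path in which the bonds change, the electronic energy at B3LYP-D3(BJ)/def2-SVP in the gas phase stands at 1.5 kcal/mol above the minimum at the reactant end of the path; N4-N5 is 1.70 Å long (bond order 0.85). At 75% of that stretch the path is not yet at its end: the energy there lies 19.8 kcal/mol above the minimum at the product end of the path. The step has a reaction energy of -18.3 kcal/mol in electronic energy between the minima at the two ends of the path at B3LYP-D3(BJ)/def2-SVP in the gas phase.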